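The bonds to make and break come before anything else, and I read them off the step as drawn: `C[c:5]1[n:11][n:2][cH:4][n:6][n:3]1.C[C:1]#[CH:10]>>C[C@:5]12[N:11]=[N:2][C@H:4]([N:6]=[N:3]1)[C:1](C)=[CH:10]2`. Two bonds form: C5-C10 and C4-C1. C5 carries a methyl group and C4 a hydrogen. They stand opposite each other in the six-membered ring of `C[c:5]1[n:11][n:2][cH:4][n:6][n:3]1`. C10 is the alkyne carbon with the hydrogen, and C1 is the one with the methyl group. No bond is drawn as breaking outright. The others only change order. C10-C1 drops to a double bond. N3-N6 rises to a double bond, and so does N11-N2. C5-N3, C5-N11, N6-C4 and N2-C4 each drop to a single bond. That leaves `C[C:1]1=[CH:10][C@:5]2(C)[N:3]=[N:6][C@H:4]1[N:2]=[N:11]2`, with three bridges between C5 and C4: two of two nitrogens each, and one of two carbons.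

The step drawn here, read from left to right, is a Diels-Alder reaction of an azine with an alkyne.

Now I want energies. The saddle point and the minima on both sides were optimised at B3LYP-D3(BJ)/def2-SVP. Every other level here is a single point on those geometries. The level is B3LYP-D3(BJ)/def2-SVP in the gas phase, the energies are given in electronic energy and a barrier is counted from the separated molecules, unless something else is named.

I have three questions. How high is the barrier to this step? What does each other level do to that number? And what is the reaction energy at each level?

I settle the shifts before the barriers. I start with B3LYP/6-31G(d). Set against B3LYP-D3(BJ)/def2-SVP, B3LYP/6-31G(d)//B3LYP-D3(BJ)/def2-SVP raises the barrier, counted from the separated molecules, by 6.2 kcal/mol; both barriers are in electronic energy in the gas phase. Next I take ωB97X-D/def2-TZVP. Set against B3LYP-D3(BJ)/def2-SVP, ωB97X-D/def2-TZVP//B3LYP-D3(BJ)/def2-SVP raises the barrier, counted from the separated molecules, by 6.1 kcal/mol; both barriers are in electronic energy in the gas phase.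

Now the barriers themselves, with the geometry's own level at the head and the other two in the same order. On the geometries optimised at B3LYP-D3(BJ)/def2-SVP, the saddle point's and those of the minima on both sides, the barrier in electronic energy above the separated molecules in the gas phase comes to 14.2 kcal/mol at B3LYP-D3(BJ)/def2-SVP, 20.4 kcal/mol at B3LYP/6-31G(d) and 20.3 kcal/mol at ωB97X-D/def2-TZVP.

The reaction energy is still open. I begin where the geometry was found, and the calculation gives a reaction energy that comes to -39.1 kcal/mol between the separate, relaxed molecules of the two sides, in electronic energy at B3LYP-D3(BJ)/def2-SVP in the gas phase. Next I note a reaction energy that comes to -34.3 kcal/mol between the separate, relaxed molecules of the two sides, in electronic energy at B3LYP/6-31G(d)//B3LYP-D3(BJ)/def2-SVP in the gas phase. Last comes a reaction energy that comes to -37.0 kcal/mol between the separate, relaxed molecules of the two sides, in electronic energy at ωB97X-D/def2-TZVP//B3LYP-D3(BJ)/def2-SVP in the gas phase.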